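`Clc1ccccc1[N:3]=[N+:6]=[N-:1].CS(=O)(=O)[C:2]#[N:7]`

The question is which atoms N3-C2 and N1-N7 join, and what becomes of C2-N7, in the step `Clc1ccccc1[N:3]=[N+:6]=[N-:1].CS(=O)(=O)[C:2]#[N:7]>>CS(=O)(=O)[c:2]1[n:3](-c2ccccc2Cl)[n:6][n:1][n:7]1`. As drawn, from left to right, this step is a 1,3-dipolar cycloaddition of an organic azide to a cyano group. Two bonds form: N3-C2 and N1-N7. Two molecules stand on the left. The azide `[N-:1]=[N+:6]=[N:3]c1ccccc1Cl` holds a chain of three nitrogens, N3, N6 and N1. N3 bears a phenyl ring, and chlorine stands on the ring carbon next to the one bonded to N3. N6, in the middle of the chain, carries the formal positive charge, and N1, at its open end, carries the formal negative charge. The second molecule, `CS(=O)(=O)[C:2]#[N:7]`, holds the cyano group, with C2 triple-bonded to N7. C2 is bonded to the sulfur of a methylsulfonyl group, and that sulfur also bears two oxygens and a methyl group. One molecule stands on the right, `CS(=O)(=O)[c:2]1[n:7][n:1][n:6][n:3]1-c1ccccc1Cl`, a tetrazole: a five-membered ring of one carbon and four nitrogens. The new bond N3-C2 joins the nitrogen with the chlorophenyl ring to the cyano carbon, which keeps its methylsulfonyl group. The new bond N1-N7 joins the open end of the chain to the cyano nitrogen. C2-N7, drawn as a triple bond on the left, is a ring bond on the right. None of the drawn bonds breaks, and the formal charges on N6 and N1 are gone in the product. The geometries come from B3LYP-D3(BJ)/def2-SVP and stay the same at both levels; the energies are electronic, in the gas phase; each reaction energy is taken between the separate, relaxed molecules of the two sides. From M06-2X/def2-TZVP to ωB97M-V/def2-TZVP this step's reaction energy goes from -35.3 kcal/mol to -39.5 kcal/mol, a shift of -4.2 kcal/mol. In this class, with 31 steps counted, the shift has its median at -3.2 kcal/mol; -4.2 kcal/mol to -2.4 kcal/mol holds eight of ten; this step, one of those counted, lies at the lower end of that span. On a further step of the class, the class's rule gives that step's reaction energy at ωB97M-V/def2-TZVP as the one at M06-2X/def2-TZVP less 3.2 kcal/mol, with a margin of 1.0 kcal/mol, that span's farthest reach from its median; the margin is on the shift between the two levels alone, not on how accurate either level is. This step by the rule: -35.3 kcal/mol less 3.2 kcal/mol comes to -38.5 kcal/mol; the calculation at ωB97M-V/def2-TZVP has -39.5 kcal/mol; the two values lie 1.0 kcal/mol apart, inside the margin; taken over unchanged, the value at M06-2X/def2-TZVP would lie 4.2 kcal/mol from the one at ωB97M-V/def2-TZVP.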